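`COC(=O)[C:4](C)=[N+:8]=[N-:5].N#C[C:1]#[CH:2]`

You have two bonds to make, C4-C2 and N5-C1; find those four atoms in the reaction: `COC(=O)[C:4](C)=[N+:8]=[N-:5].N#C[C:1]#[CH:2]>>COC(=O)[C@@:4]1(C)[N:8]=[N:5][C:1](C#N)=[CH:2]1`. The step drawn here, read from left to right, is a 1,3-dipolar cycloaddition of a diazo compound to an alkyne. What is the diazo partner? It is a diazo ester: C4 is the diazo carbon, and it carries a methyl group and the methyl ester group. Bonded to C4 stands N8, the middle nitrogen with the formal plus charge, and bonded to N8 stands the terminal N5 with the formal minus charge. And the alkyne? It is cyanoacetylene, where the triple bond C2-C1 has a hydrogen on C2 and the cyano group on C1. Does anything have to break? You lose no connection outright: C4-N8 drops to a single bond, and C2-C1 drops to a double bond. What do you get? A five-membered ring of C4, N8, N5, C1 and C2, with both formal charges gone. C4 now has four different neighbours, the methyl group, the ester group, N8 and C2, and the product is drawn as a single enantiomer. Nothing was optimised in a solvent model: the gas-phase geometries are kept, and the energy in such a model is computed on them as they are; the level is B3LYP-D3(BJ)/def2-SVP throughout, and the kind of energy is electronic; each barrier stands above the separated molecules. This step's barrier is 8.9 kcal/mol in a conductor-like polarizable continuum model of acetonitrile and 7.8 kcal/mol in the SMD (solvation model based on density) continuum model of acetonitrile: the change of model shifts the barrier by -1.1 kcal/mol. Across the 520 steps counted in this class, the shifts centre on a median of -0.8 kcal/mol, with eight of ten inside -1.3 kcal/mol to -0.2 kcal/mol; this step, itself counted, lies within that span. When a further step of the class is taken up, take 0.8 kcal/mol off the value in the conductor-like model of acetonitrile, and the result estimates that step's barrier in the SMD model of acetonitrile; that estimate has a margin of 0.6 kcal/mol, the span's greatest distance from the median; such a margin leaves each model's own error aside; the margin of this class is larger than half of its median shift (0.6 kcal/mol against 0.8 kcal/mol): in eight of ten counted steps the barrier shifts the same way, by -1.3 kcal/mol at one end and -0.2 kcal/mol at the other. Taking this step as the case, 8.9 kcal/mol less 0.8 kcal/mol is 8.1 kcal/mol; computed in the SMD model of acetonitrile, the barrier is 7.8 kcal/mol, a distance of 0.3 kcal/mol, inside the margin; had nothing been taken off, 1.1 kcal/mol would lie between the two.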